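Which bonds must be made and broken to turn the two molecules of `CO[C:2]([CH:8]=[CH2:1])=[CH2:7].c1ccc([CH:3]=[S:4])cc1>>CO[C:2]1=[CH:8][CH2:1][S:4][C@@H:3](c2ccccc2)[CH2:7]1` into the ring on the right, and what sits at the reacting atoms?

The step drawn here, read from left to right, is a hetero-Diels-Alder reaction of a diene with a thiocarbonyl compound.

Two bonds form: C7-C3 and C1-S4. No pair of bonded atoms comes apart entirely; three drawn double bonds give way. C7-C2 drops to a single bond, C8-C1 drops to a single bond, and C3-S4 drops to a single bond, while C2-C8 rises to a double bond.

On the left, the diene is the four-carbon chain C7, C2, C8, C1. C7 and C1 are its two methylene ends, C8 carries one hydrogen, and C2 carries a methoxy group through its oxygen. In the thiocarbonyl compound, C3 carries a phenyl group and one hydrogen, and S4 is a terminal sulfur with no further substituent.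

On the right stands a single molecule with a ring of six atoms, five carbons and one sulfur, running C2, C8, C1, S4, C3, C7. S4 is now a ring sulfur between C1 and C3. The methoxy group marks C2 as a substituted alkene carbon of the ring. C3 is a stereocentre, drawn as one configuration, with phenyl, hydrogen, S4 and C7 around it.

One set of geometries, optimised at B3LYP-D3(BJ)/def2-SVP, serves both levels; reaction energies are differences between the separate, relaxed molecules of the two sides; the energies are electronic, in the gas phase.

This step's reaction energy is -35.8 kcal/mol at B3LYP-D3(BJ)/def2-SVP and -31.4 kcal/mol at B3LYP-D3(BJ)/def2-TZVP; the shift is +4.4 kcal/mol.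

Over 160 counted steps of this class, the same change of level shifts the reaction energy by +5.4 kcal/mol in the median, by +4.4 kcal/mol to +6.3 kcal/mol in eight of ten; among those counted, this step lies at the lower end of that span.

For a further step in this class, its reaction energy at B3LYP-D3(BJ)/def2-SVP plus 5.4 kcal/mol stands for the one at B3LYP-D3(BJ)/def2-TZVP; 1.0 kcal/mol is the margin (how far that span reaches from its median); it is the shift's spread that the margin measures: how near either level comes to the true value is another matter.

Worked on this step, -35.8 kcal/mol plus 5.4 kcal/mol makes -30.4 kcal/mol; at B3LYP-D3(BJ)/def2-TZVP the calculation gives -31.4 kcal/mol, 1.0 kcal/mol away, inside the margin; if the 5.4 kcal/mol is left out, the gap comes to 4.4 kcal/mol. With the geometries unchanged, a better level, ωB97M-V/def2-TZVP, gives this step a reaction energy of -39.9 kcal/mol.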